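I start with what the forecaster could see. It had the two structures, the list of bonds that change, the method and the question. It had no energy, no length and no bond order from any calculation.

The structures first. The reactant is `N#C[C:7]#[C:1][C:9](N)=[O:5]`. A cyano group sits on C7. C7 is joined to C1 by a triple bond. C1 carries C9, and C9 bears the amino group and the oxygen O5. The product is `N#C[C:7](=[O:5])[C:1]#[C:9]N`. Now the oxygen sits on C7, and the triple bond lies between C1 and C9. I commit to the bookkeeping. O5-C7 forms. C9-O5 breaks. The reacting atoms O5, C7, C1 and C9 make a ring of four atoms at the saddle point.

Now the forecast. The forecaster pictured the oxygen bridging C7 and C9 in one step. It reasoned that the alkyne would have to bend and that the oxygen would have to reach across. It thought that the nitrogen's donation into the carbonyl group would be given up on the way. The barrier was therefore expected to be costly. The forecaster argued that the nitrogen on C9 would help push the oxygen out, and it argued, mistakenly, that the cyano group would make C7 ready to take the oxygen up, when in fact that group mainly activates the far alkyne carbon, C1. Both effects were expected to soften the barrier somewhat. The forecaster judged that nitrogen donation into a triple bond would be weaker than into a carbonyl group. It therefore expected the product to lie above the reactant. From that it inferred that the saddle point would be late. The breaking carbon-oxygen contact was expected to be the longer of the two, and the forming one was expected to be comparatively advanced.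

On to the calculation. Geometry comes before energy. I take the new bond. The optimised saddle point has O5-C7 at 1.33 Å at the transition state. For this contact, the forecast of 1.75 Å for O5-C7 is 0.42 Å longer than the calculated value. Next the old bond. It starts as C9-O5 at 1.21 Å at the reactant end of the path. At the top of the path I find C9-O5 at 1.73 Å at the transition state. The forecast of 1.95 Å for C9-O5 is 0.22 Å longer than the calculated value.

What moves at the saddle point? The structure carries a single imaginary frequency of 651i cm-1. Within that mode, C9-O5 makes up 92% of the stretching of the two forming and breaking bonds in the imaginary mode.

How far have the bonds come? A convention is needed here: charges are IAO charges and bond orders are Wiberg bond orders in the IAO basis, at B3LYP-D3(BJ)/def2-SVP. With that settled, O5-C7 has covered 67% of the way to its product bond order at the transition state, and C9-O5 has covered 69% of the way to its product bond order. On where the saddle point lies along the path, the blind forecast that the transition state would be late holds: the saddle point is late.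

I also note the form of the path: the path runs in two stages through a single transition state, with no minimum between them.

Only the energy is left. One convention again: what follows is electronic energy at ωB97M-V/def2-TZVP on geometries from B3LYP-D3(BJ)/def2-SVP in the gas phase wherever nothing else is named, with each barrier counted from the minimum at the reactant end of the path. The two ends of the path are separated by a reaction energy of 18.0 kcal/mol in electronic energy between the minima at the two ends of the path at ωB97M-V/def2-TZVP//B3LYP-D3(BJ)/def2-SVP in the gas phase. The climb to the four-atom ring comes out as an 82.1 kcal/mol barrier in electronic energy above the minimum at the reactant end of the path at ωB97M-V/def2-TZVP//B3LYP-D3(BJ)/def2-SVP in the gas phase. As to that height, the blind forecast of 47.0 kcal/mol for the barrier in electronic energy above the minimum at the reactant end of the path at ωB97M-V/def2-TZVP//B3LYP-D3(BJ)/def2-SVP in the gas phase lies 35.1 kcal/mol under the calculated value.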